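`C[C:1](C)=[S+:9][O-:7].C[C:8]#[C:3]c1ccco1`

Two methyl groups sit on C1 of the sulfine, one methyl group sits on C8 of the alkyne, and a furan ring, joined through the ring carbon next to its oxygen, sits on C3: `C[C:1](C)=[S+:9][O-:7].C[C:8]#[C:3]c1ccco1>>C[C:1]1(C)[S:9][O:7][C:3](c2ccco2)=[C:8]1C`. As drawn, from left to right, this step is a 1,3-dipolar cycloaddition of a sulfine (a thiocarbonyl oxide) to an alkyne. On the left, the sulfine has C1 doubly bonded to S9, which carries a formal positive charge, and S9 singly bonded to O7, which carries a formal negative charge. Its partner is an uncharged molecule with a triple bond between C8 and C3. On the right stands a single uncharged molecule, whose new ring holds five atoms in the order C1, S9, O7, C3, C8. Two bonds are new on the product side: C1-C8 links the dimethyl-substituted carbon of the sulfine to the methyl-bearing alkyne carbon, and O7-C3 links the sulfine oxygen to the furan-bearing alkyne carbon. As drawn, no bond is gone entirely. C1-S9 drops to a single bond. C8-C3 is a double bond in the product, and the formal charges of the sulfine are absent there.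

Both levels are run on one set of geometries, from B3LYP-D3(BJ)/def2-SVP; a reaction energy is the difference between the separate, relaxed molecules of the two sides; the comparison is of electronic energies in the gas phase. This step's reaction energy is -46.6 kcal/mol at B3LYP/def2-SVP and -55.9 kcal/mol at B3LYP-D3(BJ)/def2-SVP: a shift of -9.3 kcal/mol. Within the class, over 679 counted steps, the median shift is -8.7 kcal/mol and eight of ten fall between -10.6 kcal/mol and -6.5 kcal/mol; among those counted, this step lies inside that span. For a further step of this class, the estimate of the reaction energy at B3LYP-D3(BJ)/def2-SVP is the value at B3LYP/def2-SVP less 8.7 kcal/mol, give or take 2.2 kcal/mol, as far as that span reaches from the median; what the margin covers is the shift's spread among the counted steps, not the error of either level. Worked on this step, -46.6 kcal/mol less 8.7 kcal/mol makes -55.3 kcal/mol; at B3LYP-D3(BJ)/def2-SVP the calculation gives -55.9 kcal/mol, a gap of 0.6 kcal/mol, inside the margin. The def2-SVP basis is too small for the bonds of oxidised sulfur. This step's reaction energy is better taken from ωB97M-V/def2-TZVP, which on the same geometries gives -45.9 kcal/mol.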